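The bonds to be made and broken are read from the labelled atoms of `CC(=O)[N-:2][N+:9](C)=[CH2:8].CCC[CH:1]=[CH2:5]>>CCC[C@H:1]1[CH2:8][N:9](C)[N:2](C(C)=O)[CH2:5]1`. The step drawn here, read from left to right, is a 1,3-dipolar cycloaddition of an azomethine imine to an alkene. Two bonds form: C8-C1 joins carbon to carbon, and N2-C5 joins nitrogen to carbon. Each new bond links an atom of the azomethine imine to an atom of the alkene. The double bond C8-N9 drops to a single bond, and the double bond C1-C5 drops to a single bond. On the left stands the azomethine imine, an open chain of three atoms in which the methylene carbon C8 is double-bonded to N9, and N9 is singly bonded to N2. N9 carries a methyl group and the formal positive charge, while N2 carries an acetyl group and the formal negative charge. Beside it stands a straight-chain alkene of five carbons: C5 is its methylene end, and C1 is the alkene carbon with one hydrogen and a propyl group. The right side is a single molecule, a saturated ring of five atoms, three carbons and two nitrogens, with formal charges gone from both nitrogens. In that ring, C1 holds the propyl group and is drawn with a defined configuration. All energies are electronic energies in the gas phase; only the level of the energy changes: the geometries are those of B3LYP-D3(BJ)/def2-SVP; each reaction energy is taken between the separate, relaxed molecules of the two sides. This step's reaction energy is -39.1 kcal/mol at B3LYP/def2-SVP and -47.2 kcal/mol at B3LYP-D3(BJ)/def2-SVP: a shift of -8.1 kcal/mol. Within the class, over 238 counted steps, the shift has a median of -8.8 kcal/mol, eight of ten from -10.7 kcal/mol to -7.3 kcal/mol; this step is among those counted and lies inside that span. With a further step of this class in hand, take 8.8 kcal/mol off its reaction energy at B3LYP/def2-SVP to estimate the one at B3LYP-D3(BJ)/def2-SVP, with a margin of 1.9 kcal/mol, as far as that span reaches from the median; such a margin covers the move from one level to the other and says nothing of the error left at the second. Worked on this step, -39.1 kcal/mol less 8.8 kcal/mol makes -47.9 kcal/mol, where B3LYP-D3(BJ)/def2-SVP gives -47.2 kcal/mol; 0.7 kcal/mol apart, inside the margin.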